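A student asks: in `N#Cc1cccc([N:4]2[CH2:3][C:2]2(C#N)C#N)c1>>N#Cc1cccc([N+:4](=[CH2:3])[C-:2](C#N)C#N)c1`, what has to happen to C2-C3 and N4-C3, and what barrier does the step carry?

The step drawn here, read from left to right, is a ring opening of an aziridine to an azomethine ylide.

Take the bonds one at a time. C2-C3 breaks: it is the one bond of the step that is lost. N4-C3 rises to a double bond. No new connection between atoms forms anywhere, so the change lies in these two bonds among the three atoms N4, C3 and C2.

Now look at what those atoms carry in the reactant. The molecule is neutral and has a three-membered ring made of N4, C3 and C2. N4 is the ring nitrogen, and its third bond goes out of the ring to a benzene ring. That benzene ring carries a cyano group at the meta position, counted from N4. C3 is the methylene carbon of the ring, with two hydrogens beside its two ring neighbours. C2 is the other ring carbon; it holds no hydrogen, and its two bonds outside the ring go to two cyano groups. C2 and C3 are the two ends of the bond that breaks. N4 is bonded to both ends, and it keeps its link to C2 through the step.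

In the product the ring is gone, and the three atoms form an open chain with N4 in the middle. N4 now bears a formal positive charge, its double bond to C3 and its benzene ring. C3 is now a terminal methylene. C2 now bears a formal negative charge and its two cyano groups.

The geometries come from B3LYP-D3(BJ)/def2-SVP; the barriers, electronic energies in the gas phase, count from the reactant at its lowest located minimum. +0.6 kcal/mol: by so much this step's barrier moves from B3LYP-D3(BJ)/def2-SVP, 25.2 kcal/mol, to B3LYP-D3(BJ)/def2-TZVP, 25.8 kcal/mol. Of its class 57 steps are computed alike: for them that move has a median of +0.6 kcal/mol, and eight of ten lie between 0.0 kcal/mol and +0.6 kcal/mol: this step lies at the upper edge of that span. In eight of ten or more of these steps the class's median, added to the barrier at B3LYP-D3(BJ)/def2-SVP, gave the barrier at B3LYP-D3(BJ)/def2-TZVP to within 0.6 kcal/mol: on a next step of the class computed alike allow for that much. On this step itself 25.2 kcal/mol with the median added gives 25.8 kcal/mol, 0.0 kcal/mol from the 25.8 kcal/mol at B3LYP-D3(BJ)/def2-TZVP: within that allowance. On the same geometries the more reliable ωB97M-V/def2-TZVP gives this step a barrier of 33.4 kcal/mol.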